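Which bonds have to be made and broken in `C/[C:2]([C:4](=[OH+])[CH:9]=[CH2:8])=[CH:7]\C>>C[C:2]1=[C:4](O)[CH+:9][CH2:8][C@H:7]1C`?

The step drawn here, read from left to right, is a Nazarov cyclisation.

One bond is new: C8-C7 forms. No bond breaks outright. C8-C9 drops to a single bond, and C2-C7 drops to a single bond.

What is the reactant? It is a ketone protonated on its oxygen, a cation with the formal positive charge on that oxygen. C4 is the carbonyl carbon, and it carries two alkenyl arms. One arm is a vinyl group: C9 is bonded to C4, and C8 is the methylene end of the arm. The other arm starts at C2, which bears a methyl group and is double-bonded to C7. C7 bears one hydrogen and a methyl group, and across that double bond this methyl group stands trans to C4.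

Which atoms are joined? The carbons C8, C9, C4, C2 and C7 form an open chain of five, and C8 and C7 are its two ends. C8 carries two hydrogens and no other group. C7 carries the methyl group, so the new bond links a methylene end to a substituted carbon.

What is new in the product? A five-membered carbocycle now contains C2, C4, C9, C8 and C7. A double bond joins C2 to C4, and C4 bears a hydroxyl group, its carbon-oxygen bond now single. C9 bears one hydrogen and the formal positive charge. C7 is a stereocentre, drawn as one configuration. Both sides hold the same atoms and the same overall charge of plus one.

On geometries from B3LYP-D3(BJ)/def2-SVP throughout: electronic energies in the gas phase, with barriers from the reactant at its lowest located minimum.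

This step's barrier reads 17.2 kcal/mol at B3LYP-D3(BJ)/def2-SVP and 17.0 kcal/mol at B3LYP-D3(BJ)/def2-TZVP, a move by -0.2 kcal/mol.

For that change the class's median is -0.4 kcal/mol over 130 steps computed alike; eight of ten lie between -1.5 kcal/mol and +0.2 kcal/mol; this step lies inside that span.

A small median move, -0.4 kcal/mol: what counts on a next step of this class computed alike is the allowance, 1.1 kcal/mol around the barrier at B3LYP-D3(BJ)/def2-SVP with the median added: it held in eight of ten or more of these steps.

On this step itself 17.2 kcal/mol with the median added gives 16.8 kcal/mol, 0.2 kcal/mol from the 17.0 kcal/mol at B3LYP-D3(BJ)/def2-TZVP: within that allowance; without the median added the miss is 0.2 kcal/mol; this step is one of the 130 steps counted.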